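`C1CC1C(C1CC1)=[S:1].C[C:2](=[O:5])[O:4][OH:9]`

Start with the drawing. S1 is the thiocarbonyl sulfur, doubly bonded to one carbon. That carbon carries two cyclopropyl groups. On the other side I have a peracid. C2 carries a methyl group, a double bond to O5 and a single bond to O4. O4 is joined to O9, and O9 carries H9. Here is the reaction as drawn: `C1CC1C(C1CC1)=[S:1].C[C:2](=[O:5])[O:4][OH:9]>>C1CC1C(C1CC1)=[S:1]=[O:9].C[C:2]([OH:5])=[O:4]`.

Now I read off the changes. S1-O9 forms. H9-O5 forms. O9-H9 breaks. O9-O4 breaks. C2-O5 drops to a single bond, and O4-C2 rises to a double bond. The step drawn here, read from left to right, is an oxidation of a thiocarbonyl compound at sulfur to a sulfine (a thiocarbonyl oxide) by a peracid.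

Two questions stand open. How high is the saddle point of this step? And how many different numbers can carry the name "barrier" for that one saddle point? I need a convention before I can answer either. Unless something else is named, an energy here is an electronic energy at ωB97M-V/def2-TZVP on geometries from B3LYP-D3(BJ)/def2-SVP in the gas phase, and a barrier is counted from the separated molecules.

The calculation gives a barrier in electronic energy above the separated molecules at ωB97M-V/def2-TZVP//B3LYP-D3(BJ)/def2-SVP in the gas phase that comes to 17.1 kcal/mol. That is my anchor.

Next I change the kind of energy, one move at a time. Zero-point energy comes in, and I write down a barrier in electronic energy with zero-point energy above the separated molecules at ωB97M-V/def2-TZVP//B3LYP-D3(BJ)/def2-SVP in the gas phase that comes to 16.5 kcal/mol. I check the same move at the level of the geometries: going from electronic energy to electronic energy with zero-point energy at B3LYP-D3(BJ)/def2-SVP in the gas phase moves the barrier, counted from the separated molecules, by 0.6 kcal/mol, which counts as about the same.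

On to enthalpy. The saddle point now stands at a barrier in enthalpy above the separated molecules at ωB97M-V/def2-TZVP//B3LYP-D3(BJ)/def2-SVP in the gas phase that comes to 16.8 kcal/mol. Beside it, going from electronic energy to enthalpy at B3LYP-D3(BJ)/def2-SVP in the gas phase moves the barrier, counted from the separated molecules, by 0.3 kcal/mol, which counts as about the same.

Now free energy, with every mode harmonic. I note a barrier in free energy (harmonic, 1 atm) above the separated molecules at ωB97M-V/def2-TZVP//B3LYP-D3(BJ)/def2-SVP in the gas phase that comes to 25.9 kcal/mol. Beside it, going from electronic energy to free energy (harmonic, 1 atm) at B3LYP-D3(BJ)/def2-SVP in the gas phase raises the barrier, counted from the separated molecules, by 8.8 kcal/mol.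

Then I change the treatment of the low modes. This move brings a barrier in free energy (low modes after Grimme, 1 atm) above the separated molecules at ωB97M-V/def2-TZVP//B3LYP-D3(BJ)/def2-SVP in the gas phase that comes to 28.3 kcal/mol. Beside it, going from electronic energy to free energy (low modes after Grimme, 1 atm) at B3LYP-D3(BJ)/def2-SVP in the gas phase raises the barrier, counted from the separated molecules, by 11.2 kcal/mol.

One choice remains. The standard state is the reference pressure or concentration to which the free energy of each species is referred. With the reference changed, I hold a barrier in free energy (harmonic, 1 M) above the separated molecules at ωB97M-V/def2-TZVP//B3LYP-D3(BJ)/def2-SVP in the gas phase that comes to 24.0 kcal/mol. The low-mode treatment on that reference brings a barrier in free energy (low modes after Grimme, 1 M) above the separated molecules at ωB97M-V/def2-TZVP//B3LYP-D3(BJ)/def2-SVP in the gas phase that comes to 26.4 kcal/mol.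

Now I leave the structures alone and change the method. Keeping the structures of the saddle point and of the minima on both sides as B3LYP-D3(BJ)/def2-SVP gave them, the barrier in electronic energy above the separated molecules in the gas phase is 5.4 kcal/mol at B3LYP-D3(BJ)/def2-SVP, 5.0 kcal/mol at B3LYP-D3(BJ)/6-31G(d), 9.6 kcal/mol at PBE0-D3(BJ)/def2-SVP, 16.5 kcal/mol at ωB97X-D/def2-TZVP and 17.1 kcal/mol at ωB97M-V/def2-TZVP.

I take these one at a time against the level of the geometries. Set against B3LYP-D3(BJ)/def2-SVP, B3LYP-D3(BJ)/6-31G(d)//B3LYP-D3(BJ)/def2-SVP moves the barrier, counted from the separated molecules, by 0.4 kcal/mol, which counts as about the same, both in electronic energy in the gas phase. Next, set against B3LYP-D3(BJ)/def2-SVP, PBE0-D3(BJ)/def2-SVP//B3LYP-D3(BJ)/def2-SVP raises the barrier, counted from the separated molecules, by 4.2 kcal/mol, both in electronic energy in the gas phase. Then, set against B3LYP-D3(BJ)/def2-SVP, ωB97X-D/def2-TZVP//B3LYP-D3(BJ)/def2-SVP raises the barrier, counted from the separated molecules, by 11.1 kcal/mol, both in electronic energy in the gas phase.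

The medium is the final thing I vary. I surround the molecules with a continuum. Going from the gas phase to a conductor-like polarizable continuum model of acetonitrile at B3LYP-D3(BJ)/def2-SVP, in electronic energy, lowers the barrier, counted from the separated molecules, by 2.8 kcal/mol. Switching the model, going from the gas phase to the SMD (solvation model based on density) continuum model of acetonitrile at B3LYP-D3(BJ)/def2-SVP, in electronic energy, lowers the barrier, counted from the separated molecules, by 1.1 kcal/mol.

Now I change the medium itself. Going from the gas phase to a conductor-like polarizable continuum model of toluene at B3LYP-D3(BJ)/def2-SVP, in electronic energy, lowers the barrier, counted from the separated molecules, by 1.4 kcal/mol. Switching the model again, going from the gas phase to the SMD (solvation model based on density) continuum model of toluene at B3LYP-D3(BJ)/def2-SVP, in electronic energy, moves the barrier, counted from the separated molecules, by 0.0 kcal/mol, which counts as about the same.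

That leaves the destination of the step.

The step has a -51.8 kcal/mol reaction energy in electronic energy between the minima at the two ends of the path at ωB97M-V/def2-TZVP//B3LYP-D3(BJ)/def2-SVP in the gas phase.

It also has a -41.5 kcal/mol reaction energy in electronic energy between the minima at the two ends of the path at B3LYP-D3(BJ)/def2-SVP in the gas phase.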